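`O=C1CC[N+:3](=[CH2:2])[N-:9]1.FC(F)(F)[C:5]#[CH:7]>>O=C1CC[N:3]2[CH2:2][C:5](C(F)(F)F)=[CH:7][N:9]12`

`O=C1CC[N+:3](=[CH2:2])[N-:9]1.OC[C:5]#[CH:7]>>O=C1CC[N:3]2[CH2:2][C:5](CO)=[CH:7][N:9]12`

The pair shown is made of two reactions of a single class: each time, from left to right as drawn, a 1,3-dipolar cycloaddition of an azomethine imine to an alkyne.

Same in both the trifluoromethyl member and the hydroxymethyl member: the left-hand side holds one and the same five-membered ring, with a positive N3, a negative N9 bonded to it, and a methylene carbon C2 double-bonded to N3 outside the ring. Beside it on the left stands a terminal alkyne, C5 triple-bonded to C7, with a hydrogen on C7. The right-hand side is one molecule in each member: two five-membered rings sharing the N3-N9 bond, with neither nitrogen charged. The new ring's atoms are N3, C2, C5, C7 and N9. Two bonds form: C2-C5 and N9-C7. No bond is gone outright; C2-N3 drops to a single bond, and C5-C7 drops from triple to a double bond. The one change between the members is the group on C5: trifluoromethyl in the trifluoromethyl member, hydroxymethyl in the hydroxymethyl member. On the left it stands on the alkyne carbon C5, on the right on the ring carbon C5, directly on an atom whose bonds change. On the right, that carbon's ring neighbours are C2 and C7.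

Neither the kind of energy nor the medium changes: each number is an electronic reaction energy in the gas phase; reaction energies are ranked with their signs, the more negative being the lower, and not ranked at 1.0 kcal/mol or less apart; the four numbers rest on the structures optimised at B3LYP-D3(BJ)/def2-SVP; either member's reaction energy is a difference between the separate, relaxed molecules of the two sides: right-hand side less left-hand side.

At B3LYP-D3(BJ)/def2-SVP the trifluoromethyl member shows a reaction energy of -68.7 kcal/mol, the hydroxymethyl member one of -63.0 kcal/mol; the trifluoromethyl member's reaction energy is the lower of the two, by 5.7 kcal/mol.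

The trifluoromethyl member's reaction energy at B3LYP-D3(BJ)/def2-TZVP amounts to -59.1 kcal/mol, the hydroxymethyl member's to -53.6 kcal/mol: a difference of 5.5 kcal/mol, and the trifluoromethyl member lies lower.

On paper, the hydroxymethyl member's reaction forwards and the trifluoromethyl member's backwards add up to an exchange, whose energy is the hydroxymethyl member's reaction energy less the trifluoromethyl member's.

The trifluoromethyl member's reaction energy shifts by +9.6 kcal/mol between B3LYP-D3(BJ)/def2-SVP and B3LYP-D3(BJ)/def2-TZVP; the hydroxymethyl member's shifts by +9.4 kcal/mol; with its sign, the difference is +5.7 kcal/mol before and +5.5 kcal/mol after the change, 0.2 kcal/mol apart.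

The count for this class covers 263 pairs built from 257 reactions: a pair's difference changes by a median of 0.4 kcal/mol, against 9.1 kcal/mol for a reaction energy alone, both as sizes; in eight pairs out of ten the change is 0.8 kcal/mol or less; 197 pairs can be ranked at B3LYP-D3(BJ)/def2-SVP, and at B3LYP-D3(BJ)/def2-TZVP the ranking is unchanged in 189, reversed in none and lost, as too close, in 8; this pair is one of the pairs counted for the class.

Looking ahead to the next pair of this class, no correction is applied: the difference at B3LYP-D3(BJ)/def2-SVP is taken over at B3LYP-D3(BJ)/def2-TZVP, and eight times out of ten that misses by 0.8 kcal/mol or less; the ranking is kept in 189 of 197 ranked pairs; single reaction energies are shifted at least twice as much, 9.1 kcal/mol against 0.4 kcal/mol in the median; the accuracy of either level is not what these counts test.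

For this pair the rule is off by 0.2 kcal/mol, a miss within the 0.8 kcal/mol that covers eight pairs in ten; and the trifluoromethyl member keeps the lower reaction energy from B3LYP-D3(BJ)/def2-SVP to B3LYP-D3(BJ)/def2-TZVP.

How often such an estimate holds was counted on some computed cases of the class; for further cases it may hold less often.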